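What does this step do to its atoms, and how far does its barrier depend on the kind of calculation behind it?

Begin with the groups drawn on and next to the reacting atoms in the step `[O:1]=[CH2:5].C=N[N:7](C)[CH:3]=O>>C=N[N:7](C)[CH2:5][O:1][CH:3]=O`. Its class: steps of two public data sets, computed anew, in which bonds between the same elements form, break and change their order in the same pattern.

The small molecule is formaldehyde, `[O:1]=[CH2:5]`: its carbon C5 bears two hydrogens and a double bond to O1, and nothing else. The other molecule, `C=N[N:7](C)[CH:3]=O`, has its branch at N7. That nitrogen carries three groups: a methyl group, a second nitrogen double-bonded to a methylene end, and a formyl group whose carbon is C3. C3 bears one hydrogen and a doubly bonded oxygen of its own; that oxygen has no label, and none of its bonds changes. N7 bears no hydrogen, and no atom on either side of the reaction carries a formal charge.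

Two bonds form in this step and one breaks. N7-C3 breaks, which takes the formyl group off N7. C3-O1 forms, and the formyl carbon now has the oxygen of formaldehyde in place of N7. C5-N7 forms, joining the carbon of formaldehyde to the nitrogen that lost the formyl group. C5-O1 drops to a single bond. At the saddle point the reacting atoms N7, C3, O1 and C5 form a ring of four atoms. The methyl group on N7, the second nitrogen with its methylene end, and the hydrogen and oxygen on C3 are the same on both sides. What is new in `C=N[N:7](C)[CH2:5][O:1][CH:3]=O` is the link from N7 through C5 and O1 to C3: a methylene carbon between nitrogen and oxygen, with the formyl group now on oxygen.

Geometries from B3LYP-D3(BJ)/def2-SVP; on them electronic energies in the gas phase, barriers from the separated molecules. 28.1 kcal/mol at M06-2X/def2-TZVP, 27.9 kcal/mol at ωB97M-V/def2-TZVP: this step's barrier moves by -0.2 kcal/mol between the two. That move has a median of -1.0 kcal/mol in its class (121 steps computed alike) and runs from -2.4 kcal/mol to -0.1 kcal/mol in eight of ten: this step lies inside that span. In eight of ten or more of these steps the class's median, added to the barrier at M06-2X/def2-TZVP, gave the barrier at ωB97M-V/def2-TZVP to within 1.4 kcal/mol: on a next step of the class computed alike allow for that much. For this step the sum is 27.1 kcal/mol and the barrier at ωB97M-V/def2-TZVP 27.9 kcal/mol: 0.8 kcal/mol apart, within the allowance; with nothing added the two barriers lie 0.2 kcal/mol apart; this step is one of the 121 steps counted.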